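What has to be made and broken in `C[CH2:1][C@H:5]1O[C@H]2[CH2:8][C@H:3]21>>C/[CH:1]=[CH:5]\OC1[CH:8]=[CH:3]1.[H][H]`, and how high is the barrier for it?

What changes in this step is this: a hydrogen-hydrogen bond forms, a carbon-carbon bond breaks, two carbon-hydrogen bonds break and two carbon-carbon single bonds become double bonds; the class of this step holds steps that start from one molecule, taken from two public data sets and computed anew, that share one pattern of such changes with it. The sorting looks at the changing bonds and at which of them share an atom, at nothing beyond in the molecule; the members hold up to 8 non-hydrogen atoms.

The bond to make is H1-H8. The bonds to break are C1-H1, C8-H8 and C5-C3, and C1-C5 and C8-C3 each rise to a double bond. The reactant is a bicyclic ether with five ring atoms. C5, the ring oxygen, an unlabelled carbon and C3 make a four-membered ring; that unlabelled carbon, C8 and C3 make a three-membered ring, and the two rings share the bond between C3 and the unlabelled carbon. C5 carries the ring oxygen, one hydrogen and an ethyl group whose methylene carbon is C1. C1 bears H1, one further hydrogen and the methyl group. C8 is the methylene carbon of the three-membered ring, with H8 and one further hydrogen. At the saddle point the reacting atoms H1, C1, C5, C3, C8 and H8 form a ring of six atoms. The products are molecular hydrogen, made of H1 and H8, and an enol ether: its new C1-C5 double bond carries the methyl group and the oxygen, and its new C8-C3 double bond lies in a three-membered ring. C1, C5, C8 and C3 now bear one hydrogen each.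

The two barriers told here count from the minimum at the reactant end of the path; in this class one molecule passes through the saddle point; all at B3LYP-D3(BJ)/def2-SVP in the gas phase, the geometries and harmonic frequencies too. Vibrations keep half a quantum each even at absolute zero: the zero-point energy; its change on the way to the saddle point goes into the barrier. This step's barrier goes from 92.6 kcal/mol in electronic energy to 85.4 kcal/mol with zero-point energy: by -7.2 kcal/mol. 32 steps counted for the class: a median correction of -7.0 kcal/mol, four in five between -7.8 kcal/mol and -5.8 kcal/mol; this step's correction lies inside that range. An estimate for a further step of the class: its electronic barrier with 7.0 kcal/mol taken off, give or take 1.2 kcal/mol; at least four counted steps in five bear that out. 92.6 kcal/mol less 7.0 kcal/mol leaves 85.6 kcal/mol; computed: 85.4 kcal/mol; the gap, 0.2 kcal/mol, lies inside the margin. For steps of this kind the more reliable ωB97M-V/def2-TZVP puts the electronic barrier about 8 kcal/mol higher than B3LYP-D3(BJ)/def2-SVP does, which would make it about 101 kcal/mol for this step.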